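`COC(=O)O[C:8]1=[CH:4][C@@H:3]([Si:2](C)(C)C)[CH:7]=[CH:6]1`

A trimethylsilyl group sits on C3, the one saturated carbon of the ring, and C3 has C4 and C7 as its ring neighbours. A methyl carbonate group is bound through its oxygen to C8, which stands between C4 and C6. The ring of the drawn molecule holds five carbon atoms.

What happens to these atoms? The step as drawn is `COC(=O)O[C:8]1=[CH:4][C@@H:3]([Si:2](C)(C)C)[CH:7]=[CH:6]1>>COC(=O)O[C:8]1=[CH:6][C@H:7]([Si:2](C)(C)C)[CH:3]=[CH:4]1`. Si2-C3 breaks and Si2-C7 forms, while C3-C4 and C6-C8 rise to double bonds and C7-C6 and C8-C4 drop to single bonds. The step drawn here, read from left to right, is a [1,5]-sigmatropic shift of a silyl group around a cyclopentadiene ring.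

How high should the climb be, judging by the structures alone? The forecaster reasoned that silicon should migrate well, with its long and comparatively weak bonds to carbon. The forecaster mistakenly thought that the ring would have to pucker to bring C3 and C7 together, though the two are already bonded to each other, and that this puckering should make the shift less favourable. The oxygen on C8 was expected to perturb the electrons mildly and to leave the mechanism unchanged.

And the two ends of the step? The forecaster reasoned that the ring would be symmetric about C8. The product was expected to be the mirror-image equivalent of the reactant. The forecaster concluded that the two minima should have identical energies and that the step should be thermoneutral.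

Now to the calculation. What follows is electronic energy at ωB97M-V/def2-TZVP on geometries from B3LYP-D3(BJ)/def2-SVP in the gas phase wherever nothing else is named, with each barrier counted from the reactant at its lowest located minimum. For the shift itself, the calculation gives a barrier of 13.9 kcal/mol in electronic energy above the reactant at its lowest located minimum at ωB97M-V/def2-TZVP//B3LYP-D3(BJ)/def2-SVP in the gas phase. The blind forecast of 28.0 kcal/mol for the barrier in electronic energy above the reactant at its lowest located minimum at ωB97M-V/def2-TZVP//B3LYP-D3(BJ)/def2-SVP in the gas phase lies 14.1 kcal/mol over the calculated value.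

Where does the count begin? A second starting point lies on the path itself, and from there the climb comes to a barrier of 14.0 kcal/mol in electronic energy above the minimum at the reactant end of the path at ωB97M-V/def2-TZVP//B3LYP-D3(BJ)/def2-SVP in the gas phase.

How far does the choice of method move the climb? The barrier in electronic energy above the reactant at its lowest located minimum in the gas phase, always with the saddle point and the minima on both sides as optimised at B3LYP-D3(BJ)/def2-SVP, comes to 15.1 kcal/mol at B3LYP-D3(BJ)/def2-SVP, 12.9 kcal/mol at M06-2X/6-31G(d), 13.0 kcal/mol at PBE0-D3(BJ)/def2-TZVP, 15.8 kcal/mol at ωB97X-D/6-311+G(d,p) and 13.9 kcal/mol at ωB97M-V/def2-TZVP. Each of these can be read against the starting point of that list. In the first comparison, going from B3LYP-D3(BJ)/def2-SVP to M06-2X/6-31G(d)//B3LYP-D3(BJ)/def2-SVP, in electronic energy in the gas phase, lowers the barrier, counted from the reactant at its lowest located minimum, by 2.2 kcal/mol. In the second, going from B3LYP-D3(BJ)/def2-SVP to PBE0-D3(BJ)/def2-TZVP//B3LYP-D3(BJ)/def2-SVP, in electronic energy in the gas phase, lowers the barrier, counted from the reactant at its lowest located minimum, by 2.0 kcal/mol. In the third, going from B3LYP-D3(BJ)/def2-SVP to ωB97X-D/6-311+G(d,p)//B3LYP-D3(BJ)/def2-SVP, in electronic energy in the gas phase, moves the barrier, counted from the reactant at its lowest located minimum, by 0.7 kcal/mol, which counts as about the same.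

Where does the step lead? The two sides show a 0.0 kcal/mol reaction energy in electronic energy between the separate, relaxed molecules of the two sides at ωB97M-V/def2-TZVP//B3LYP-D3(BJ)/def2-SVP in the gas phase. The path has a 0.1 kcal/mol reaction energy in electronic energy between the minima at the two ends of the path at ωB97M-V/def2-TZVP//B3LYP-D3(BJ)/def2-SVP in the gas phase. The same path also has a 0.7 kcal/mol reaction energy in electronic energy between the minima at the two ends of the path at B3LYP-D3(BJ)/def2-SVP in the gas phase. The blind forecast of 0.0 kcal/mol for the reaction energy in electronic energy between the separate, relaxed molecules of the two sides at ωB97M-V/def2-TZVP//B3LYP-D3(BJ)/def2-SVP in the gas phase is exactly the calculated value and counts as a hit.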